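What could the forecaster see, and what was hidden from it? It saw two reactants, `[C-:7]#[O+:4]` and `[CH2:9]=[N:5][CH:6](C)C`, and one product, `CC(C)=NCC=O`, with the list of bonds that change. It saw no energy, no length and no bond order.

The drawn structures say this much. C7-H6 forms and C9-C7 forms, both at the carbon atom of the small reactant. C6-H6 breaks at the carbon atom that carries the two methyl groups. C6-N5 rises to a double bond. C9-N5 drops to a single bond. The product has a formyl group on C9.

How did the forecaster reason toward a barrier? The forecaster reasoned that carbon monoxide would be a reluctant partner for such a hydrogen transfer. It reasoned that the carbon atom would be only weakly electrophilic and that its lone pair would be stabilised. The forecaster thought that bending the molecule (a mistake, since carbon monoxide is diatomic and cannot bend) and opening its triple bond should cost energy before the new bonds could repay it. A high barrier was therefore expected. The forecaster argued that the two methyl groups should weaken the bond from C6 to the migrating hydrogen.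

And the look of the transition state? The forecaster judged that the product should be favourable overall, and it reasoned that this pull should keep the transition state from being late. It pictured the hydrogen roughly in the middle between its two carbon atoms. The breaking bond was expected to be moderately stretched, and the forming bond to hydrogen was expected to be the longer of the two. The transition state was expected to be central.

What has to be known before any number can be weighed? Whose numbers they are.

The saddle point and the energies are the RGD1 data set's: electronic energies at B3LYP-D3/TZVP in the gas phase, each side as the set optimised it, each molecule on its own. The set assigned the saddle point to this reaction with a trained classifier and reports no path followed from it at a DFT level. Bond orders (Wiberg, IAO basis) and IAO charges are ours, at B3LYP-D3(BJ)/def2-SVP on the set's geometries.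

Where does the hydrogen sit? At the saddle point the reacting atoms form a ring of five atoms, and the optimised structure has a C7-H6 distance of 1.37 Å at the transition state. On this forming bond: the forecast of 1.50 Å for C7-H6 came out 0.13 Å too long, which counts as a hit. The other side of the hydrogen is the next thing to ask about, and there the geometry shows a C6-H6 distance of 1.46 Å. The forecast of 1.32 Å for C6-H6 came out 0.14 Å too short, which counts as a hit. But the guess that the forming bond to hydrogen would be the longer of the two does not hold: it is the shorter. The remaining new bond appears with a C9-C7 distance of 2.07 Å.

Lengths alone do not say how much bonding there is. The bond orders give C7-H6 with a bond order of 0.51, C6-H6 with a bond order of 0.36 and C9-C7 with a bond order of 0.44. How far has each bond to hydrogen come? C7-H6 has made 57% of its change in bond order, and C6-H6 has made 61% of its change in bond order. For the two bonds to hydrogen, C6-H6 and C7-H6 are about equally far along at the transition state. For the carbon-carbon bond, C9-C7 has made 45% of its change in bond order at the transition state. What of the three as a group? On average the three forming and breaking bonds stand at 54% of their change in bond order. As to where the saddle point stands between the two sides, the blind forecast that the transition state would be central holds: this is a central transition state.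

How do the two sides compare in energy? The calculation finds a -6.5 kcal/mol reaction energy. For the way back there is a reverse barrier of 46.9 kcal/mol above the product. How high is the forward climb? It comes out as a 40.5 kcal/mol barrier above the separate reactants. On that height, the blind forecast of 39.0 kcal/mol for the barrier came out 1.5 kcal/mol too low, which counts as a hit.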